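`C1CC1[C:4]([CH:6]=[CH2:8])=[N+:3]=[N-:9]`

Cyclopropyl on one side, vinyl on the other, diazo in the middle: that is what hangs on C4 in this substrate. C4 carries the cyclopropyl group, is bonded to C6 of the vinyl group, and is double-bonded to N3 of the diazo group. The reaction as drawn is `C1CC1[C:4]([CH:6]=[CH2:8])=[N+:3]=[N-:9]>>C1CC1[C:4]1=[CH:6][CH2:8][N:9]=[N:3]1`.

Start at the two ends of the molecule. C8 is the terminal methylene of the vinyl group, with two hydrogens on it, and C6 next to it has one hydrogen. N9 is the terminal nitrogen of the diazo group and carries the formal minus charge, while N3 carries the formal plus charge. Walk from N9 through N3, C4 and C6 to C8 and you count five atoms, each linked to the next. So a bond between the two ends closes a five-membered ring, and that ring is what the product has.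

The new bond is C8-N9. It is the one bond that forms, and nothing breaks. Both nitrogens stay in the molecule and the hydrogens stay where they are, so substrate and product are isomers. The rest is bookkeeping of the double bonds: C8-C6 and C4-N3 drop to single bonds, and C6-C4 rises to a double bond. The cyclopropyl group stays on C4 from start to finish, with its three-membered ring intact as drawn. In the product C4 is a ring carbon, bonded to N3 and double-bonded to C6, C8 is a ring methylene bonded to N9, and N3 and N9 stand side by side, joined by a double bond. Both formal charges are gone in the product.

Energies are electronic, at B3LYP-D3(BJ)/def2-SVP; the barrier is counted from the minimum at the reactant end of the path; each number in a solvent rests on single points at the gas-phase geometries and is set against the gas phase; 0.5 kcal/mol or less counts as about the same. The calculation gives the ring closure a barrier of 24.2 kcal/mol in the gas phase. For acetonitrile, the conductor-like model lowers the barrier by 0.9 kcal/mol; SMD lowers it by 1.6 kcal/mol. For toluene, the conductor-like model lowers the barrier by 0.4 kcal/mol; SMD lowers it by 1.0 kcal/mol: the first counts as about the same as in the gas phase. Acetonitrile and toluene leave the barrier about where the other does, 0.5 kcal/mol apart, both in the conductor-like model. The charges are IAO charges. The labelled atoms are C4, C6 and C8 of the carbon chain and N3 and N9 of the diazo group: at them C8-N9 forms, C8-C6 and C4-N3 drop to single bonds, C6-C4 rises to a double bond, and N3-N9 is drawn as a double bond on both sides. Signs aside, the labelled atoms bear 0.28 e less charge at the transition state than at the reactant end of the path. In every 100 steps computed alike whose labelled atoms bear over 0.10 e less charge, signs aside, at the transition state, acetonitrile in the conductor-like model lowers the barrier in 31, raises it in 31 and leaves it about the same in 38: this step belongs to the 31 with the lower barrier; in SMD acetonitrile lowers this step's barrier.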